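The forecaster looked at `c1(nc(C)[c:7](c(N2CCC2)n1)[O-:5])OC1CCC1.[CH2:6](C=C)[Br:1]>>O(c1nc([c:7](c(C)n1)[O:5][CH2:6]C=C)N1CCC1)C1CCC1.[Br-:1]` and thought first that bromide should be a good leaving group. The drawing shows an SN2 attack on an alkyl halide by an aryloxide. As drawn, O5 carries the formal negative charge and is bonded to the ring carbon C7, while C6 is the methylene carbon of the allyl bromide, bonded to Br1. O5-C6 forms and C6-Br1 breaks in the same step.

The forecaster pictured the anionic oxygen attacking C6 from the rear in one concerted step. The forecaster reasoned that the neighbouring vinyl group should help C6 in the transition state and lower the barrier further. It reasoned that the charge on O5 should spread into the ring, and that this should make the oxygen a weaker nucleophile than a simple alkoxide. The forecaster thought the azetidine nitrogen and the cyclobutyloxy group should give some of that reactivity back. The forecaster judged that the methyl group and the azetidine ring beside C7 should hinder the oxygen only slightly. The forecaster weighed these effects and guessed a figure for the free energy barrier.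

The forecaster expected a clearly exothermic step because a localised bromide would form and a strong carbon-oxygen bond would be gained. It reasoned that the transition state should therefore be fairly early, though a stabilised aryloxide should stop it from being extremely early. It guessed a moderately stretched C6-Br1 and a forming O5-C6 that should remain long.

Now to the calculation. Geometries and energies stem from OrbMol v2 (a neural network potential). Gas-phase free energy (298 K, 1 atm, Grimme's treatment of low modes) is meant, counted from the complex of the two partners, unless said otherwise. This step comes out with a barrier of 12.8 kcal/mol. The blind forecast of 11.0 kcal/mol for the barrier lay 1.8 kcal/mol too low. The barrier is that of a single starting conformer.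

Next come the bonds, one at a time. The allyl bromide has C6-Br1 at 1.98 Å at the path's reactant end. The saddle point has C6-Br1 measuring 2.41 Å at the transition state. For this bond, the forecast of 2.32 Å for C6-Br1 was 0.09 Å too short.

A second measure of the same picture is the bond order. GFN2-xTB gave both the charges and the Wiberg bond orders. The saddle point shows C6-Br1 with a bond order of 0.48 at the saddle, beside O5-C6 with a bond order of 0.27 and C7-O5 with a bond order of 1.27.

That leaves the new carbon-oxygen bond. The product has an O5-C6 distance of 1.45 Å at the product end of the path. The saddle point has O5-C6 measuring 2.12 Å in the transition state. The forecast of 2.08 Å for O5-C6 ended up 0.04 Å too short. The potential was built to copy ωB97M-V in def2-TZVPD.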